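In `CN(C)/[CH:9]=[CH:3]\[O:1][CH2:4]/[CH:7]=[CH:8]/C>>CN(C)[C@@H:9]([C@H:8](C)[CH:7]=[CH2:4])[CH:3]=[O:1]` one bond has to be made, C9-C8, and one has to be broken, O1-C4. Read as a synthetic chemist reads it, this is a Claisen rearrangement of an allyl vinyl ether with a dimethylamino group on the vinyl end. Walk along the starting material: C9 carries the dimethylamino group and is double-bonded to C3; C3 is joined to O1; O1 is joined to the methylene carbon C4; C4 is joined to C7; C7 is double-bonded to C8; and C8 carries a methyl group. That makes a chain of six atoms with C9 and C8 at its two ends and O1-C4 in the middle. So the two ends join and the middle comes apart.

The other four bonds of the chain have to change as well. C3-O1 rises to a double bond, which turns C3 into the aldehyde carbon. C4-C7 rises to a double bond, which leaves C4 as a methylene end. C9-C3 drops to a single bond, and C7-C8 drops to a single bond. The starting material has two carbon-carbon double bonds; the product has one carbon-carbon double bond and one carbon-oxygen double bond. Both are drawn without formal charges, and they are isomers.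

The part a synthetic chemist looks at is the new bond. In the product C9 holds the dimethylamino group, a hydrogen, C3 and C8, while C8 holds the methyl group, a hydrogen, C7 and C9. Both are stereocentres on neighbouring carbons. The starting material has no stereocentre; as drawn, the nitrogen and O1 stand on the same side of the C9-C3 double bond, and C4 and the methyl group stand on opposite sides of the C7-C8 double bond. At the saddle point the reacting atoms form a ring of six atoms, in a boat shape.

The next question for anyone planning this step is how high the barrier is.

Each number in a solvent rests on single points at the gas-phase geometries, in electronic energy at B3LYP-D3(BJ)/def2-SVP, and is set against the gas phase; the barrier is counted from the minimum at the reactant end of the path; up to 0.5 kcal/mol counts as about the same. The calculation gives a barrier of 21.0 kcal/mol in the gas phase for this rearrangement. In acetonitrile the conductor-like model lowers the barrier by 2.9 kcal/mol and SMD lowers it by 1.8 kcal/mol. In toluene the conductor-like model lowers the barrier by 1.5 kcal/mol and SMD lowers it by 0.5 kcal/mol: the second counts as about the same as in the gas phase. Of the two solvents in the conductor-like model, acetonitrile gives the lower barrier, by 1.4 kcal/mol. Charges are IAO charges. The labelled atoms are the six of the chain as drawn, C9, C3, O1, C4, C7 and C8, and the bonds that change at them are C9-C8, O1-C4, C3-O1, C4-C7, C9-C3 and C7-C8. Signs aside, the labelled atoms bear 0.24 e more charge at the transition state than at the reactant end of the path. Take 100 steps computed alike whose labelled atoms bear over 0.10 e more charge, signs aside, at the transition state: acetonitrile in the conductor-like model lowers the barrier in 64 of them, leaves it about the same in 20 and raises it in 16; this step is among the 64 with the lower barrier; in SMD acetonitrile lowers this step's barrier. On the same geometries the more reliable ωB97M-V/def2-TZVP gives this step a gas-phase barrier of 32.3 kcal/mol.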